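Question: how high is the barrier for the addition of dinitrogen to the enamine `C/C=C(\N)CC`, and by how much does the number move when the level of theory is changed?

Start from the structures as drawn. In `C/[CH:5]=[C:9](\N)[CH2:3]C` the carbon C9 carries the amino group and is doubly bonded to C5, which bears a methyl group and one hydrogen. On its other side C9 is singly bonded to C3, a methylene carbon that holds a methyl group and the hydrogen H3. The partner is `[N:6]#[N:7]`, two nitrogen atoms joined by a triple bond and carrying nothing else. The product is `C[CH:5](/[N:6]=[N:7]\[H])/[C:9](N)=[CH:3]\C`.

Comparing the two sides shows what must happen. C5-N6 forms, and N7-H3 forms at the far nitrogen. C3-H3 breaks. C3-C9 rises to a double bond, C9-C5 drops to a single bond, and the triple bond of dinitrogen is drawn as a double bond in the product. The amino group stays on C9 throughout, now next to the shifted double bond. The atoms H3, C3, C9, C5, N6 and N7 take part, and at the saddle point they form a ring of six atoms.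

Two things are open. How high is the climb to this saddle point? How does the number change from one level to the next?

For the bookkeeping, the level is B3LYP-D3(BJ)/def2-SVP in the gas phase and the energies are given in electronic energy, unless something else is named; a barrier is counted from the separated molecules. The saddle point and the minima on both sides were optimised at that level alone, and every other level is a single point on those structures.

According to the calculation, the barrier in electronic energy above the separated molecules in the gas phase, always with the saddle point and the minima on both sides as optimised at B3LYP-D3(BJ)/def2-SVP, comes to 55.3 kcal/mol at B3LYP-D3(BJ)/def2-SVP, 60.2 kcal/mol at B3LYP/def2-SVP, 66.3 kcal/mol at M06-2X/def2-TZVP and 66.0 kcal/mol at ωB97M-V/def2-TZVP.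

Now the shifts against the level of the geometries, in the same order of levels. The calculation finds that, set against B3LYP-D3(BJ)/def2-SVP, B3LYP/def2-SVP//B3LYP-D3(BJ)/def2-SVP raises the barrier, counted from the separated molecules, by 4.9 kcal/mol, both in electronic energy in the gas phase. Next, set against B3LYP-D3(BJ)/def2-SVP, M06-2X/def2-TZVP//B3LYP-D3(BJ)/def2-SVP raises the barrier, counted from the separated molecules, by 10.9 kcal/mol, both in electronic energy in the gas phase. Finally, set against B3LYP-D3(BJ)/def2-SVP, ωB97M-V/def2-TZVP//B3LYP-D3(BJ)/def2-SVP raises the barrier, counted from the separated molecules, by 10.6 kcal/mol, both in electronic energy in the gas phase.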